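`C/[C:3](c1c(F)c(F)c(F)c(F)c1F)=[S+:6]\[O-:5].C[C:7]#[C:9]Br>>C[C@@:3]1(c2c(F)c(F)c(F)c(F)c2F)[S:6][O:5][C:7](C)=[C:9]1Br`

`C/[C:3](c1ccc(Br)cc1)=[S+:6]\[O-:5].C[C:7]#[C:9]Br>>C[C@@:3]1(c2ccc(Br)cc2)[S:6][O:5][C:7](C)=[C:9]1Br`

The pair shown is made of two reactions of a single class: each time, from left to right as drawn, a 1,3-dipolar cycloaddition of a sulfine (a thiocarbonyl oxide) to an alkyne.

The single change between the two reactions is the aryl group on C3: the pentafluorophenyl member carries a pentafluorophenyl ring there, the 4-bromophenyl member a 4-bromophenyl ring. In the pentafluorophenyl ring, all five carbons that are not bound to C3 bear fluorine. In the 4-bromophenyl ring, a bromine stands on the carbon opposite the one bound to C3, and the remaining four ring carbons bear hydrogen. On the left-hand side of each reaction stand two separate molecules. One is the sulfine, in which C3 is doubly bonded to S6 and S6 singly bonded to O5, with a formal positive charge on S6 and a formal negative charge on O5. The other is the alkyne, whose triple bond joins C7, bearing a methyl group, to C9, bearing bromine. On the right-hand side stands one molecule with a ring of five atoms: C3, S6, O5, C7 and C9. Its new bonds are C3-C9 and O5-C7. C3-S6 drops to a single bond, C9-C7 is a double bond on this side, and the formal charges on S6 and O5 are gone. In both members the changed group is bonded directly to C3, an atom whose bonds change, on each side of the reaction; on the right-hand side C3 is a ring atom.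

Two reaction energies within 1.0 kcal/mol of each other are too close to call; otherwise the more negative one is named as the lower; the same structures, optimised at B3LYP-D3(BJ)/def2-SVP, are used for both kinds of energy, and the harmonic frequencies come from that level; a reaction energy is, for both members, the difference between the separate, relaxed molecules of the two sides, left-hand side subtracted from right-hand side; only the kind of energy changes; level and medium stay B3LYP-D3(BJ)/def2-SVP and the gas phase; the conditions behind a free energy are an ideal gas at 1 atm for each molecule, and 298.15 K; two molecules end as one in both reactions: translation and rotation are given up for vibration, a loss of entropy that the free energy counts and the electronic energy does not.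

Taken in electronic energy, the reaction energy is -62.4 kcal/mol in the pentafluorophenyl member's case and -62.3 kcal/mol in the 4-bromophenyl member's; with a difference of 0.1 kcal/mol no lower member is named.

The pentafluorophenyl member's reaction energy in free energy amounts to -45.0 kcal/mol, the 4-bromophenyl member's to -46.2 kcal/mol; the 4-bromophenyl member's reaction energy is the lower of the two, by 1.2 kcal/mol.

Run the 4-bromophenyl member's reaction forwards and the pentafluorophenyl member's backwards, on paper: the energy of that exchange is the 4-bromophenyl member's reaction energy less the pentafluorophenyl member's.

From electronic energy to free energy, +17.4 kcal/mol is the shift of the pentafluorophenyl member's reaction energy and +16.1 kcal/mol that of the 4-bromophenyl member's; the difference reads +0.1 kcal/mol in electronic energy and -1.2 kcal/mol in free energy and so changes by 1.3 kcal/mol.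

For this class the count runs over 566 pairs, which draw on 461 reactions: 0.6 kcal/mol is the median size of a difference's change, 17.2 kcal/mol that of a reaction energy's shift; in eight pairs out of ten the change is 1.0 kcal/mol or less; a lower member can be named in electronic energy in 435 pairs: in free energy the same member is lower in 403, the other in none, and the call is too close in 32; this pair is one of the pairs counted for the class.

Looking ahead to the next pair of this class, take the difference as it stands in electronic energy and use that value in free energy: eight pairs out of ten stay within 1.0 kcal/mol; of the 435 ranked pairs the ranking survives in 403; one reaction energy alone shifts by 17.2 kcal/mol in the median, at least double the 0.6 kcal/mol of a difference; whether the harmonic treatment is right in itself, these counts do not say.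

This pair: a change of 1.3 kcal/mol in the difference, outside the 1.0 kcal/mol that covers eight pairs in ten; no ranking can be given in electronic energy; in free energy the 4-bromophenyl member is the lower.

How often such an estimate holds was counted on some computed cases of the class; for further cases it may hold less often.

Oxidised sulfur needs a larger basis than def2-SVP. On the same geometries the more reliable ωB97M-V/def2-TZVP gives electronic reaction energies of -53.6 kcal/mol for the pentafluorophenyl member and -54.3 kcal/mol for the 4-bromophenyl member.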